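The structures first: `C/[C:4]([N:3]=[N+:7]=[N-:8])=[N:1]\c1ccc(Br)cc1>>C[c:4]1[n:3][n:7][n:8][n:1]1-c1ccc(Br)cc1`. The forecaster thought at once of the lone pair on N1, and it pictured that pair aimed along the azide chain. The step drawn here, read from left to right, is an azide-tetrazole ring closure.

In the drawing, C4 carries the methyl group, the azide chain of N3, N7 and N8, and a double bond to N1, and N1 carries the bromophenyl ring. The one new bond is N1-N8. The product holds a five-membered ring of four nitrogens and one carbon.

The forecaster reasoned that the end nitrogen N8 could accept electron density while N7 lost its positive character. It reasoned that the electrons of the conjugated chain would shift round into the new ring. The forecaster judged that neither the methyl group nor the bromophenyl ring would change the barrier much. The main cost should lie in bending the azide unit toward the angle of the ring and in bringing N1 and N8 to bonding distance. The forecaster expected some loss of azide stabilisation before the ring gained its own. From these costs the forecaster guessed a figure for the barrier. At the transition state the forming N1-N8 bond should still be long, with the azide partly bent and the ring electrons partly delocalized. The forecaster concluded that the transition state would be central, between early and late.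

Now the calculation. Unless something else is named, an energy here is an electronic energy at B3LYP-D3(BJ)/def2-TZVP on geometries from B3LYP-D3(BJ)/def2-SVP in the gas phase, and a barrier is counted from the reactant at its lowest located minimum. End to end, the step comes to a -10.0 kcal/mol reaction energy in electronic energy between the separate, relaxed molecules of the two sides at B3LYP-D3(BJ)/def2-TZVP//B3LYP-D3(BJ)/def2-SVP in the gas phase. The path has a single stage. The climb to the transition state comes out as a 14.8 kcal/mol barrier in electronic energy above the reactant at its lowest located minimum at B3LYP-D3(BJ)/def2-TZVP//B3LYP-D3(BJ)/def2-SVP in the gas phase. The blind forecast of 17.0 kcal/mol for the barrier in electronic energy above the reactant at its lowest located minimum at B3LYP-D3(BJ)/def2-TZVP//B3LYP-D3(BJ)/def2-SVP in the gas phase was 2.2 kcal/mol too high.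

Next comes the distance across the closing ring. The optimised structure has N1-N8 measuring 2.16 Å at the transition state. The forecast of 2.10 Å for N1-N8 was 0.06 Å too short, which counts as a hit. The finished ring has N1-N8 measuring 1.36 Å at the product end of the path.

The remaining question is how far the bonds have come. By bond order is meant the Wiberg bond order in the IAO basis, by charge the IAO charge, at B3LYP-D3(BJ)/def2-SVP. The imine nitrogen shows a charge of -0.32 e on N1 at the reactant end of the path and a charge of -0.24 e on N1 at the transition state. The azide end shows a charge of -0.11 e on N8 at the reactant end of the path and a charge of -0.06 e on N8 at the transition state. Across the gap, the calculation has an N1-N8 bond order of 0.33, and N1-N8 has made 25% of its change in bond order. Around the rest of the ring atoms the structure has a C4-N3 bond order of 1.15, an N1-C4 bond order of 1.67 and an N7-N8 bond order of 2.21. The blind forecast that the transition state would be central does not hold: the transition state is early. B3LYP-D3(BJ)/def2-TZVP puts this step's reaction energy too high: on the same geometries ωB97M-V/def2-TZVP gives -17.3 kcal/mol.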